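`C/[N:2]=[N+:7](\C)[N-:6]c1cccc(F)c1.[CH:9]#[CH:1]`

What does changing only the group on N6 do to the barrier of this ring closure?

I start with the two reactions as drawn. The 3-fluorophenyl member is `C/[N:2]=[N+:7](\C)[N-:6]c1cccc(F)c1.[CH:9]#[CH:1]>>C[N:2]1[N:7](C)[N:6](c2cccc(F)c2)[CH:1]=[CH:9]1`. The trifluoroacetyl member is `C/[N:2]=[N+:7](\C)[N-:6]C(=O)C(F)(F)F.[CH:9]#[CH:1]>>C[N:2]1[N:7](C)[N:6](C(=O)C(F)(F)F)[CH:1]=[CH:9]1`.

I walk along the chain. N2 carries a methyl group and is double-bonded to N7. N7 carries the second methyl group and a formal plus charge. N6 carries a formal minus charge and the varied group. C9 and C1 are the two carbons of the triple bond. Everything outside the group on N6 is identical in the two reactions.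

Now the bonds. Two bonds form: N2-C9 and N6-C1. N2-N7 drops to a single bond, and C1-C9 drops from a triple to a double bond. N2, N7, N6, C1 and C9 end up in a ring of five atoms.

So where does the change sit? Directly on N6, an atom that gains a bond. That leaves three open questions for me. Does the group move the barrier? How far has each new bond come at the transition state in each member? Where does each reaction end?

I take the barrier now, and I need the convention for it. Barriers are counted from the separated molecules; unless something else is named they are given in electronic energy, in the gas phase, at ωB97M-V/def2-TZVP//B3LYP-D3(BJ)/def2-SVP. With that fixed, I set the two members side by side: from the trifluoroacetyl member to the 3-fluorophenyl member the barrier in electronic energy above the separated molecules at ωB97M-V/def2-TZVP//B3LYP-D3(BJ)/def2-SVP in the gas phase goes up by 3.7 kcal/mol, from 12.3 kcal/mol to 16.0 kcal/mol.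

Next, the structure at the top of each barrier. I need a yardstick for bond progress. By bond order is meant the Wiberg bond order in the IAO basis, at B3LYP-D3(BJ)/def2-SVP. The group stands on N6. My next bond to ask about is N6-C1. Then I turn to N2-C9, at the other end of the chain. How do the two members compare on these bonds? The two members are about the same in the mean share of their change in bond order that the two forming bonds have made, the share of its change in bond order that N2-C9 has made, the share of its change in bond order that N6-C1 has made and the synchronicity, all at the transition state.

I look inside one member. At the transition state of the trifluoroacetyl member, N2-C9 and N6-C1 are about equally far along.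

Where does the saddle point sit on the path? The transition state is early in both members.

I move on to the end of the step. The products are `CN1C=CN(c2cccc(F)c2)N1C` and `CN1C=CN(C(=O)C(F)(F)F)N1C`, each with its ring of five atoms. The reaction energy in electronic energy between the separate, relaxed molecules of the two sides at ωB97M-V/def2-TZVP//B3LYP-D3(BJ)/def2-SVP in the gas phase for the 3-fluorophenyl member, -58.0 kcal/mol, is higher than that for the trifluoroacetyl member, -61.0 kcal/mol.

I finish with one more look at the pair of barriers. The barrier in electronic energy above the separated molecules at B3LYP-D3(BJ)/def2-SVP in the gas phase for the trifluoroacetyl member, 6.5 kcal/mol, is lower than that for the 3-fluorophenyl member, 12.7 kcal/mol.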